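At the reactant end of the path, before any bond has started to change, the whole step can be read from its labelled structures: `CC(C)(C)[C@@H:6]1[O:5][C:4](=O)[C:3]1(C)C>>CC(C)(C)[CH:6]=[C:3](C)C.O=[C:4]=[O:5]`. The step drawn here, read from left to right, is a loss of carbon dioxide from a beta-lactone ([2+2] cycloreversion to an alkene). The reactant, `CC(C)(C)[C@@H:6]1[O:5][C:4](=O)[C:3]1(C)C`, is one molecule built on a four-membered ring of three carbons and one oxygen. Going round that ring, C6 is bonded to O5, O5 to C4, C4 to C3, and C3 to C6. C4 is the carbonyl carbon: it carries a doubly bonded oxygen outside the ring and no other substituent. O5 is the ring oxygen, and it joins C4 to C6.

The two remaining ring atoms carry the substituents. C3 bears two methyl groups and no hydrogen, so all four of its bonds go to carbon. C6 bears a tert-butyl group and one hydrogen, and it is the one stereocentre drawn. The methyl groups on C3 and the tert-butyl group on C6 therefore stand on neighbouring ring atoms.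

Two bonds break in this step. C3-C4 breaks, which parts the carbonyl carbon from the carbon with the two methyl groups. C6-O5 breaks, which parts the ring oxygen from the carbon with the tert-butyl group. Two further bonds change their order. C3-C6, the ring bond between the two substituted carbons, rises to a double bond. O5-C4 rises to a double bond as well, and C4 then has two doubly bonded oxygens.

The ring thus falls into two molecules. One is carbon dioxide, `O=[C:4]=[O:5]`, made of C4, O5 and the former carbonyl oxygen. The other is the alkene `CC(C)(C)[CH:6]=[C:3](C)C`, in which C3 keeps its two methyl groups and C6 keeps its hydrogen and its tert-butyl group. No group moves from one atom to another. C6 is no longer a stereocentre in the alkene, and the two methyl groups on C3 are alike, so the double bond has no cis and trans forms.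

Energies are electronic, at B3LYP-D3(BJ)/def2-SVP in the gas phase, counted from the minimum at the reactant end of the path; how far a bond has come means the share made of its change in Wiberg bond order between the path's two ends. The step has a barrier of 36.1 kcal/mol and a reaction energy of -12.6 kcal/mol. At the saddle point C3-C4 measures 1.78 Å (bond order 0.55) and C6-O5 measures 2.18 Å (bond order 0.18). There the two breaking bonds have come 59% of their way on the mean; in its class, 142 steps computed alike, the median is 59% and eight of ten lie between 57% and 60%: this step lies at that median. Of these steps the half with a reaction energy of -14.7 kcal/mol or under has its saddle points at a median of 59%, the other half at 59%: in this class the two halves do not part clearly; this step is of the less downhill half. Three classes, computed alike and ordered by their median reaction energies, each with that median and, behind it, the median of how far the bonds have come at its saddle points: 274 steps of the kind a retro-Diels-Alder loss of dinitrogen from a 3,6-dihydropyridazine to a diene: -31.5 kcal/mol, 38%; this step's own class, 142 steps: -14.7 kcal/mol, 59%; 509 steps of the kind a Cope rearrangement: -2.0 kcal/mol, 49%. In 0 of every 100 steps of this step's class the bond that stands in C3-C4's place is further along at the saddle point than the one in C6-O5's, in 98 the other way round; in 2 the two are level or no call can be made; in this step C6-O5 is the further along.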